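Question: how does the ring of `Nc1c[nH]cn1` open to the chain `N=CN=C=CN`, in which sequence do the bonds change, and how high is the barrier?

Start from the structures as drawn. With labels the step is `[n:4]1[c:8]([NH2:6])[cH:5][nH:9][cH:7]1>>[N:4](=[C:8]=[CH:5][NH2:6])[CH:7]=[NH:9]`. The reactant is a ring of five atoms: N4, C8, C5, N9 and C7. C8 carries the amino group N6 and sits between N4 and C5. C5 carries one hydrogen and is bonded to N9, the ring nitrogen that bears a hydrogen. C7, also with one hydrogen, joins N9 to N4. In the product the ring is gone and the amino group stands on the neighbouring carbon. Three bonds are made or cut as drawn. C5-N9 breaks, which opens the ring. N6-C8 breaks, and N6-C5 forms, so the amino nitrogen moves from one carbon to the next. C8 is then doubly bonded to both N4 and C5, and N9 ends the chain as an imine nitrogen on C7. The reacting atoms of the transition state form a ring of six atoms.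

What would one expect from these structures alone? The forecaster reasoned that the stabilised ring is traded for a cumulated chain at great cost. It expected a very large barrier, since the transition state would have to pay for the opened ring and for an amino group bridging two carbons. The forecaster thought that such a transition state would be late, with the ring already open. On the sequence, the forecaster argued that the amino group would have no cause to move while C5 still holds N9. It expected the ring bond to give way, leaving a carbene-like C5, and the shift of N6 to come only then. The forecaster held that this shift would need hardly any barrier of its own, so that one transition state would serve a path in two recognisable stages.

Now follow the path from the reactant end. Two conventions are needed: unless something else is named, an energy here is an electronic energy at B3LYP-D3(BJ)/def2-SVP in the gas phase, and a barrier is counted from the minimum at the reactant end of the path, and bond orders are Wiberg bond orders in the IAO basis and charges are IAO charges.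

The place to look at is the top of the path, where the question is how much of the ring bond remains and how close N6 has come to C5. The calculation finds that 32% into the stretch of the path in which the bonds change, the electronic energy at B3LYP-D3(BJ)/def2-SVP in the gas phase stands at 95.1 kcal/mol above the minimum at the reactant end of the path; N6-C5 is 1.86 Å long (bond order 0.54), N6-C8 is 1.44 Å long (0.92), C5-N9 is 2.55 Å long (0.17). Where this lies among the bond changes is settled by the calculation: the blind forecast that the transition state would be late does not hold: judged by how far the bond changes have come, the transition state is central.

The height of the climb comes next. The calculation gives a 95.1 kcal/mol barrier in electronic energy above the minimum at the reactant end of the path at B3LYP-D3(BJ)/def2-SVP in the gas phase. On the same geometries it gives a 93.8 kcal/mol barrier in electronic energy above the minimum at the reactant end of the path at ωB97M-V/def2-TZVP//B3LYP-D3(BJ)/def2-SVP in the gas phase. On the height: the blind forecast of 75.0 kcal/mol for the barrier in electronic energy above the minimum at the reactant end of the path at B3LYP-D3(BJ)/def2-SVP in the gas phase came out 20.1 kcal/mol too low.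

Beyond the top, the bond to watch is the one that still ties the amino group to its old carbon. At the end of the stretch the calculation finds that 100% into the stretch of the path in which the bonds change, the electronic energy at B3LYP-D3(BJ)/def2-SVP in the gas phase stands at 71.5 kcal/mol above the minimum at the reactant end of the path; N6-C5 is 1.42 Å long (bond order 1.02), N6-C8 is 2.17 Å long (0.12), C5-N9 is 3.74 Å long (0.06).

Do the bonds change one after the other? On the sequence: the blind forecast that C5-N9 would change before N6-C5 along the path holds: along the path C5-N9 changes before N6-C5. For the remaining bond of the amino group, along the path N6-C8 lags behind N6-C5. On the form of the path as a whole: the blind forecast that the path would run in two stages holds: the path runs in two stages through a single transition state, with no minimum between them.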